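What happens, bond by bond, in `COC(=O)C[N+:9](=[CH2:7])[O-:3].CS(=O)(=O)[C:1](C)=[CH2:5]>>COC(=O)C[N:9]1[CH2:7][CH2:5][C@@:1](C)(S(C)(=O)=O)[O:3]1`, and how high is the barrier on the way?

The forecaster's first thought on seeing these structures was that the unsubstituted carbon C7 would be nucleophilic, a mistaken premise, since the nucleophilic end of a nitrone is the oxygen. Before following that thought further, let us read the drawing slowly. The step drawn here, read from left to right, is a 1,3-dipolar cycloaddition of a nitrone to an alkene. Partner A is `[CH2:7]=[N+:9]([O-:3])CC(=O)OC`, which bears O3, C7 and N9, and partner B is `[CH2:5]=[C:1](C)S(C)(=O)=O`, which bears C1 and C5. Two bonds must form, C7-C5 and O3-C1, and both C7-N9 and C5-C1 drop to a single bond. The ring of the product has five atoms: N9, C7, C5, C1 and O3. C1 carries a methyl group and a methylsulfonyl group, C5 is a bare methylene end, and N9 carries a methylene group that bears the methyl ester.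

Now back to the forecaster. The forecaster reasoned that the sulfonyl group on C1 should polarize the double bond and make C5 the electron-poor, accessible end. It reasoned that C7 should bond to C5 and that O3 should close onto C1. The forecaster thought that C7-C5 would carry the main charge transfer. The forecaster expected the two groups on C1 to delay O3-C1, and it expected that bond to be clearly the longer of the two at the transition state. The forecaster judged that the unsubstituted C7 would keep the barrier from being high, and that the quaternary carbon forming at C1 would raise it a little. It also expected a central transition state.

Keep those expectations in mind while we go to the calculation, one question at a time. Let us begin with the geometry at the top of the path.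

The path runs in one stage. The optimised saddle point has a single imaginary frequency of 381i cm-1. C7-C5 makes up 73% of the stretching of the two forming bonds in the imaginary mode, and O3-C1 makes up 27% of the stretching of the two forming bonds in the imaginary mode.

The structure there has C7-C5 measuring 2.09 Å at the transition state. The forecast of 2.15 Å for C7-C5 came out 0.06 Å too long, which counts as a hit. On the oxygen side, the same structure has O3-C1 measuring 2.18 Å. The forecast of 2.38 Å for O3-C1 came out 0.20 Å too long. The ring at the other end of the path has C7-C5 measuring 1.54 Å at the product end of the path and O3-C1 measuring 1.42 Å.

Next we ask how far the bonding has come. Bond orders are Wiberg bond orders in the IAO basis and charges are IAO charges, at B3LYP-D3(BJ)/def2-SVP. The bond order of C7-C5 at the transition state, 0.44, is larger than that of O3-C1, 0.29. Among the bonds already present in the partners, the saddle point has C7-N9 with a bond order of 1.35 at the transition state, C5-C1 with a bond order of 1.49 and N9-O3 with a bond order of 1.22. C7-C5 has made 44% of its change in bond order, and O3-C1 has made 30% of its change in bond order. On average the two forming bonds stand at 37% of their change in bond order. The two forming bonds also give a synchronicity of 0.81 at the transition state. What kind of transition state do these numbers describe? The blind forecast that the transition state would be central does not hold: this is an early transition state.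

That leaves the energy. For everything that comes now, energies are given in electronic energy with zero-point energy at ωB97M-V/def2-TZVP//B3LYP-D3(BJ)/def2-SVP in the gas phase and a barrier is counted from the complex of the two partners, unless something else is named. Across the whole step comes a -27.1 kcal/mol reaction energy at ωB97M-V/def2-TZVP//B3LYP-D3(BJ)/def2-SVP in the gas phase, in electronic energy with zero-point energy, between the minima at the two ends of the path. For the climb itself, the calculation gives a 14.3 kcal/mol barrier at ωB97M-V/def2-TZVP//B3LYP-D3(BJ)/def2-SVP in the gas phase, in electronic energy with zero-point energy, above the complex of the two partners. The blind forecast of 14.0 kcal/mol for the barrier in electronic energy with zero-point energy above the complex of the two partners at ωB97M-V/def2-TZVP//B3LYP-D3(BJ)/def2-SVP in the gas phase came out 0.3 kcal/mol too low, which counts as a hit.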